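Notes to self, reading off the drawing what sits on the reacting atoms: `C[CH:4]([N:6]=O)[CH:2](O)[CH2:1]O>>C/[CH:4]=[CH:2]/O.O=[N:6][CH2:1]O`. The bonds that change in this step: a carbon-nitrogen bond forms, a carbon-carbon bond breaks, a carbon-nitrogen bond breaks and a carbon-carbon single bond becomes a double bond; the members of its class, steps that start from one molecule, drawn from two public data sets and recomputed here, share this pattern. Membership goes by the changing bonds and by which of them share an atom, not by what else the molecule bears; the largest member has 10 non-hydrogen atoms. The reactant `C[CH:4]([N:6]=O)[CH:2](O)[CH2:1]O` is a single open chain of four carbons. C4 carries the methyl group, a hydrogen and the nitroso group, bound through N6, and that nitrogen has a double bond to its oxygen. The neighbouring C2 carries a hydroxyl group and a hydrogen. C1 is the methylene end of the chain and carries the second hydroxyl group. In the reactant, C2 stands between C4 and C1, and N6 has no bond to C1. Now the changes: C2-C1 breaks, C4-N6 breaks, C1-N6 forms, and C2-C4 rises to a double bond. At the saddle point, C1, C2, C4 and N6 form a ring of four atoms. One molecule gives two. The enol `C/[CH:4]=[CH:2]/O` has the new double bond between C4, now bearing methyl and hydrogen, and C2, now bearing hydroxyl and hydrogen, with methyl and hydroxyl drawn trans. In `O=[N:6][CH2:1]O`, the new bond puts the nitroso nitrogen on C1, which now bears that nitrogen, a hydroxyl group and two hydrogens. Electronic energies in the gas phase, barriers from the minimum at the reactant end of the path; both levels on geometries from B3LYP-D3(BJ)/def2-SVP. This step's barrier reads 56.1 kcal/mol at B3LYP-D3(BJ)/def2-SVP and 68.1 kcal/mol at ωB97M-V/def2-TZVP, a move by +12.0 kcal/mol. In its class, 419 steps computed alike, the same change comes to +3.8 kcal/mol in the median and to between +0.7 kcal/mol and +7.7 kcal/mol in eight of ten: this step lies over the upper end of that span. A median move of +3.8 kcal/mol is less than the scatter around it: the allowance counts for more than the median; for a next step of this class computed alike, add the class's median to its barrier at B3LYP-D3(BJ)/def2-SVP and allow 3.9 kcal/mol either way for the barrier at ωB97M-V/def2-TZVP: of the steps counted, eight of ten or more bear that out. If nothing is added, this step's barrier at B3LYP-D3(BJ)/def2-SVP is 12.0 kcal/mol off the one at ωB97M-V/def2-TZVP; once the median is added the distance is 8.2 kcal/mol (the sum: 59.9 kcal/mol): outside the allowance. This step is itself among the 419 steps counted.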